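`C[S:6]CCc1cccnc1.C[C:2](=[O:1])[O:9][OH:7]`

I start with what is drawn. S6 carries a methyl group and a two-carbon chain that ends in a pyridine ring. O7 carries H7 and is bonded to O9. O9 sits on C2, and C2 also holds the carbonyl oxygen O1 and a methyl group. I set the step down: `C[S:6]CCc1cccnc1.C[C:2](=[O:1])[O:9][OH:7]>>C[S@:6](CCc1cccnc1)=[O:7].C[C:2]([OH:1])=[O:9]`. The step drawn here, read from left to right, is an oxidation of a sulfide or thiophene at sulfur by a peracid. The barrier is computed for the neutral sulfide and the neutral peracid in the gas phase, so it gives no rate, and this step alone does not show how a sulfide compares with its sulfoxide.

Now the bonds. S6-O7 forms. H7-O1 forms. O7-H7 breaks. O7-O9 breaks. So two bonds form and two break. O7 ends up on S6, H7 ends up on O1, and O9 stays on C2.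

From these structures one would expect S6 to act as a nucleophile. The forecaster reasoned that the lone pair on S6 would attack O7 and push O7-O9 apart. The forecaster expected S6-O7 to change before O7-O9, since the attack would drive the cleavage. It reasoned that the transfer of H7 would trail slightly within the same stage, so the path should run in one stage. The forecaster judged that bond making and bond breaking would be balanced, so the transition state should be central. The forecaster argued that the acetyl group on O9 would make the peroxide bond more electrophilic, and it guessed a value for the barrier.

I move to the calculation now. I fix the terms for every number to come. Unless something else is named, an energy here is an electronic energy at B3LYP-D3(BJ)/def2-SVP in the gas phase and a barrier is counted from the complex of the two partners. By bond order is meant the Wiberg bond order in the IAO basis.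

I take S6 and O9, the two atoms on either side of O7. In the calculation, at 22% of the stretch of the path in which the bonds change, the electronic energy at B3LYP-D3(BJ)/def2-SVP in the gas phase is 10.9 kcal/mol above the complex of the two partners, with S6-O7 at 2.32 Å (bond order 0.24), H7-O1 at 1.69 Å (0.12), O7-H7 at 1.00 Å (0.73), O7-O9 at 1.65 Å (0.72).

I want the top of the climb next. Where does the transition state lie? The transition state is reached at 46% of the stretch of the path in which the bonds change. The blind forecast that the transition state would be central does not hold: judged by how far the bond changes have come at the transition state, 30% on average (under 40% early, over 60% late), the transition state is early; the per cent of the stretch says where it lies on the way, which is another measure.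

Now the height of that top. How high is it? The calculation gives a barrier of 21.6 kcal/mol above the complex of the two partners, in electronic energy at ωB97M-V/def2-TZVP//B3LYP-D3(BJ)/def2-SVP in the gas phase. Beside it stands a barrier of 13.6 kcal/mol above the complex of the two partners, in electronic energy at B3LYP-D3(BJ)/def2-SVP in the gas phase. The blind forecast of 14.0 kcal/mol for the barrier in electronic energy above the complex of the two partners at B3LYP-D3(BJ)/def2-SVP in the gas phase was 0.4 kcal/mol too high, which counts as a hit.

Now I settle the sequence. Do the bonds change together or one after the other? Along the path O7-H7 lags behind S6-O7. Along the path H7-O1 and O7-H7 change together. On S6-O7 set against O7-O9, the blind forecast that S6-O7 would change before O7-O9 along the path stays open: the calculation does not settle it. The forecast that the path would run in one stage holds: along the path the bonds change in one stage.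

I turn to H7, the atom between O7 and O1. Its two bonds are the ones I still have to read. At 74% of the stretch of the path in which the bonds change, the electronic energy at B3LYP-D3(BJ)/def2-SVP in the gas phase is 8.7 kcal/mol above the complex of the two partners, with S6-O7 at 1.83 Å (bond order 0.78), H7-O1 at 1.52 Å (0.24), O7-H7 at 1.07 Å (0.62), O7-O9 at 2.12 Å (0.19). From the point at 74% of that stretch the energy has 53.0 kcal/mol yet to fall to the minimum at the product end of the path. The step carries a -44.3 kcal/mol reaction energy between the minima at the two ends of the path, in electronic energy at B3LYP-D3(BJ)/def2-SVP in the gas phase. Oxidised sulfur needs a larger basis than def2-SVP. With the geometries unchanged, a better level, ωB97M-V/def2-TZVP, gives this step a reaction energy of -53.2 kcal/mol.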